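At the reactant end of the path, before any bond has started to change, the two molecules are those on the left of this reaction: `CC(C)[C:8](=[O:7])[CH:4]=[C:3]=[O:6].CO[C:10]#[CH:9]>>CO[c:10]1[o:7][c:8](C(C)C)[cH:4][c:3](=[O:6])[cH:9]1`. The step drawn here, read from left to right, is a [4+2] cycloaddition of an alpha-oxoketene with an alkyne to a 4H-pyran-4-one.

What does the ketene molecule bring at that end? It is `CC(C)[C:8](=[O:7])[CH:4]=[C:3]=[O:6]`, and four of its atoms form the chain that reacts: O7, C8, C4 and C3. O7 is a ketone oxygen, doubly bound to C8. C8 is joined by a single bond to C4. C4 is doubly bound to C3, and C3 is doubly bound to O6, so the chain ends in the ketene unit. C8 carries an isopropyl group, C4 carries one hydrogen, and C3 carries no hydrogen.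

What does the other molecule bring? It is `CO[C:10]#[CH:9]`, with C9 and C10 joined by a triple bond. C10 carries a methoxy group through the oxygen of that group. C9 carries one hydrogen and is the open end of the alkyne.

Which new bonds are needed? Reading the labels across the arrow, O7 ends up bound to C10, and C3 ends up bound to C9. So two bonds form, O7-C10 and C3-C9, and none breaks. The product is `CO[c:10]1[o:7][c:8](C(C)C)[cH:4][c:3](=[O:6])[cH:9]1`, and its ring has six atoms: O7, C8, C4, C3, C9 and C10.

What becomes of the bonds already there? O7-C8 drops to a single bond, and so does C4-C3. C8-C4 rises to a double bond. C10-C9, triple in the alkyne, is a double bond in the ring as written out with localised bonds. O6 is drawn doubly bound to C3 on both sides of the arrow.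

Which groups stand at the reacting atoms in the ring? O7 has a substituted carbon on each side: C10 with the methoxy group and C8 with the isopropyl group. C3 carries O6 and has a carbon on each side, C4 and C9, each with one hydrogen.

How far a bond has come means the share that it has made of its change in Wiberg bond order between the path's two ends; energies are electronic, at B3LYP-D3(BJ)/def2-SVP, in the gas phase, counted from the complex of the two partners. 11.7 kcal/mol up to the saddle point, -67.0 kcal/mol from end to end of the path. The saddle point in numbers: O7-C10 2.63 Å (bond order 0.03) and C3-C9 2.10 Å (bond order 0.31). On the mean the two forming bonds have come 15% of their way at the saddle point; the 286 steps of its class computed alike show a median of 24%, eight of ten between 15% and 27%: this step lies at the lower edge of that span, within a point of its end. These steps split at their median reaction energy, -58.4 kcal/mol: the more downhill half has its saddle points at a median of 23%, the other half at 25%: in this class the bonds have come less far at the saddle points of the more downhill steps; this step is of the more downhill half. Three classes computed alike, in the order of their median reaction energies, each with that median and with the median of how far the bonds have come at its saddle points: this step's class, 286 steps: -58.4 kcal/mol, 24%; a gas-phase four-centre addition of a single alcohol molecule across the carbonyl group of a ketene, 30 steps: -10.6 kcal/mol, 49%; a [1,5]-sigmatropic hydrogen shift, 624 steps: -1.7 kcal/mol, 49%. Over the steps of this step's class the bond in O7-C10's place is the further along at the saddle point in 0 of every 100, the one in C3-C9's place in 66; in 34 the two are level or no call can be made; in this step C3-C9 is the further along. On a next step of this step's class allow for 9 points to either side of the class's median: eight of ten or more of its steps lie within that; less far the more downhill that next step is.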